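At the reactant end of the path stands `CCC(=O)[C@H:3]1[C:7](=O)[O:6][C:1]1=C(C)C`, built on a four-membered ring of one oxygen and three carbons. Going round the ring, C3 is joined to C7, C7 to O6, O6 to C1, and C1 back to C3. C7 carries a carbonyl oxygen. C1 carries a double bond to a carbon with two methyl groups. C3 carries one hydrogen and a carbonyl group that ends in an ethyl group.

The reaction as drawn is `CCC(=O)[C@H:3]1[C:7](=O)[O:6][C:1]1=C(C)C>>CCC(=O)[CH:3]=[C:7]=O.CC(C)=[C:1]=[O:6]`. As drawn, from left to right, this step is a [2+2] cycloreversion of a 4-alkylidene beta-lactone to two ketenes. The bonds that must break are C3-C1 and C7-O6. Atoms C3 and C7 end up in `CCC(=O)[CH:3]=[C:7]=O`, and atoms C1 and O6 end up in `CC(C)=[C:1]=[O:6]`. C3-C7 rises to a double bond, and O6-C1 rises to a double bond. The carbonyl group on C3 with its ethyl group is drawn alike on both sides, and so are the two methyl groups.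

From here on, what follows is electronic energy at B3LYP-D3(BJ)/def2-SVP in the gas phase wherever nothing else is named, with each barrier counted from the minimum at the reactant end of the path. Throughout, by bond order is meant the Wiberg bond order in the IAO basis, by charge the IAO charge. The bonds to look at are C3-C1 and C7-O6. In the calculation, 2% into the stretch of the path in which the bonds change, the electronic energy at B3LYP-D3(BJ)/def2-SVP in the gas phase stands at 11.4 kcal/mol above the minimum at the reactant end of the path; C3-C1 is 1.50 Å long (bond order 0.96), C7-O6 is 1.48 Å long (0.91).

Do C3-C1 and C7-O6 break together, or one after the other? Along the path C7-O6 changes before C3-C1. C7-O6 is half changed at 32% of the stretch of the path in which the bonds change, and C3-C1 is half changed at 68% of that stretch.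

The path runs in one stage. Where on that path does the transition state lie? The transition state comes at 59% of the stretch of the path in which the bonds change. The transition state has the s-trans shape: the non-reacting carbonyl group on C3 has its oxygen on the side of its bond to C3 away from the forming double bond C3-C7.

How high is it? The calculation gives a 48.9 kcal/mol barrier in electronic energy above the minimum at the reactant end of the path at B3LYP-D3(BJ)/def2-SVP in the gas phase. Beside it stands a 53.3 kcal/mol barrier in electronic energy above the minimum at the reactant end of the path at ωB97M-V/def2-TZVP//B3LYP-D3(BJ)/def2-SVP in the gas phase.

How far have the bond changes come there? Judged by how far the bond changes have come at the transition state, 62% on average (under 40% early, over 60% late), the transition state is late; the per cent of the stretch says where it lies on the way, which is another measure. Which of C3-C1 and C7-O6 has come further at that point? At the transition state, C3-C1 is less advanced than C7-O6.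

Then the view returns to C3-C1 and C7-O6. On the computed path, 99% into the stretch of the path in which the bonds change, the electronic energy at B3LYP-D3(BJ)/def2-SVP in the gas phase stands at 34.4 kcal/mol above the minimum at the reactant end of the path; C3-C1 is 2.39 Å long (bond order 0.09), C7-O6 is 2.72 Å long (0.01). At 99% of that stretch the path is not yet at its end: the energy there lies 15.4 kcal/mol above the minimum at the product end of the path. The step has a reaction energy of 19.0 kcal/mol in electronic energy between the minima at the two ends of the path at B3LYP-D3(BJ)/def2-SVP in the gas phase.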